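The question is what barrier and what transition state belong to the step `CC(C)[C:3]([N:6]=[CH2:9])=[CH2:7].N[CH:2]=O>>CC(C)/[C:3](=[N:6]/[CH2:9][C:2](N)=O)[CH3:7]`.

The forecaster could see the structures, the bonds that change, the level and the medium, and it could see no number of the calculation. Partner A is `N[CH:2]=O`, which bears C2 and H2, and partner B is `[CH2:9]=[N:6][C:3](=[CH2:7])C(C)C`, which bears C3, N6, C7 and C9. Reading the drawn structures, C7, C3, N6 and C9 make up a conjugated chain of four atoms, with the isopropyl group on C3. C7-H2 and C9-C2 form, and C2-H2 breaks. C9-N6 drops to a single bond, C7-C3 drops to a single bond, and C3-N6 rises to a double bond. The reacting atoms H2, C7, C3, N6, C9 and C2 form a ring of six atoms at the transition state.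

The forecaster thought that the amino group on C2 should make H2 hydridic and suited to delivery to C7, a polarity match that is probably mistaken, since C7 is the more nucleophilic end of the chain. The forecaster reasoned that C9 should be the electrophilic end of the chain and that its lack of substituents should ease the approach of C2. Even so, the forecaster reasoned that breaking a strong carbon-hydrogen bond in a neutral step without a catalyst would be costly, and that the lost conjugation of the chain would add to that cost. It reasoned that trading one carbon-hydrogen bond and one pi bond for a new carbon-carbon bond and a new carbon-hydrogen bond should release energy. The forecaster expected that release to pull the transition state somewhat toward the reactants. The forecaster expected H2 to stand roughly midway between C2 and C7, and that C9-C2 would still be long. The forecaster concluded that the transition state should be central.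

For the energies, the level is ωB97M-V/def2-TZVP//B3LYP-D3(BJ)/def2-SVP in the gas phase and the energies are given in electronic energy, unless something else is named; a barrier is counted from the separated molecules. On the height of the climb, keeping the structures of the saddle point and of the minima on both sides as B3LYP-D3(BJ)/def2-SVP gave them, the barrier in electronic energy above the separated molecules in the gas phase is 29.7 kcal/mol at B3LYP-D3(BJ)/def2-SVP, 37.1 kcal/mol at M06-2X/def2-TZVP and 37.8 kcal/mol at ωB97M-V/def2-TZVP. The blind forecast of 30.0 kcal/mol for the barrier in electronic energy above the separated molecules at ωB97M-V/def2-TZVP//B3LYP-D3(BJ)/def2-SVP in the gas phase came out 7.8 kcal/mol too low.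

Along the path the bonds change in one stage, and the saddle point has a single imaginary frequency of 1349i cm-1. The bond that breaks starts from a C2-H2 distance of 1.12 Å at the reactant end of the path and stands at a C2-H2 distance of 1.35 Å at the transition state. At the receiving carbon, the optimised structure has a C7-H2 distance of 1.42 Å. The forecast of 1.45 Å for C7-H2 came out 0.03 Å too long, which counts as a hit. The new carbon-carbon contact comes in with a C9-C2 distance of 2.20 Å. The forecast of 2.15 Å for C9-C2 came out 0.05 Å too short, which counts as a hit.

Next come the bond orders, and by bond order is meant the Wiberg bond order in the IAO basis, by charge the IAO charge, at B3LYP-D3(BJ)/def2-SVP. Along the chain of four atoms, the saddle point carries a C9-N6 bond order of 1.48 at the transition state, a C3-N6 bond order of 1.42 and a C7-C3 bond order of 1.37. As for the progress of the bonds that form, C7-H2 has covered 44% of the way to its product bond order, and C9-C2 has covered 34% of the way to its product bond order. On the side of the bond that breaks, C2-H2 has covered 46% of the way to its product bond order. At the transition state, C2-H2 and C7-H2 are about equally far along. On average the three forming and breaking bonds stand at 41% of their change in bond order at the transition state. The blind forecast that the transition state would be central holds: the saddle point is central.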